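The forecaster could see the structures, the bonds that change, the level, the medium and what was asked, and it could see no number of the calculation. The reaction as drawn is `CC(=O)[N:2]=[S@:4](c1ccccc1)[CH2:7][CH:8]=[CH2:9]>>CC(=O)[N:2]([CH2:9][CH:8]=[CH2:7])[S:4]c1ccccc1`. The step drawn here, read from left to right, is a [2,3] rearrangement of an allyl sulfilimine to an N-allyl sulfenamide. Reading the drawing from the left, S4 carries the phenyl ring, a double bond to N2 and the allyl chain through C7, while N2 carries the acetyl group. The chain runs C7, C8, C9, and its double bond lies at the far end, between C8 and C9. On the right, N2 holds the chain through C9, and S4 keeps the phenyl ring and a single bond to N2. So the chain arrives on nitrogen by the end that was away from sulfur. C9-N2 forms and C7-S4 breaks. C9-C8 drops to a single bond and C8-C7 rises to a double bond. The acetyl group stays on nitrogen from one side to the other.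

The forecaster pictured one cyclic shift with no intermediate on the way. It reasoned that the product would trade a highly polarized sulfur-nitrogen double bond for a strong carbon-nitrogen single bond. The step should therefore be clearly downhill. For a downhill pericyclic shift it guessed a figure for the barrier that an allyl sulfilimine should clear readily. It reasoned that a downhill step should reach an early transition state, one that should look like the reactant. The forecaster expected C7-S4 to be stretched and still interacting at that point, while C9-N2 should be only partly formed. The forecaster argued that the forming bond would still have its contraction ahead, and that the breaking bond would have moved only part of the way. It guessed a distance for each of these two bonds, and those distances should mark the transition state as early.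

Now to the calculation. Energies are given in electronic energy at ωB97M-V/def2-TZVP//B3LYP-D3(BJ)/def2-SVP in the gas phase, unless something else is named, and a barrier is counted from the reactant at its lowest located minimum. For the step as a whole it gives a reaction energy of -23.1 kcal/mol in electronic energy between the separate, relaxed molecules of the two sides at ωB97M-V/def2-TZVP//B3LYP-D3(BJ)/def2-SVP in the gas phase. Next comes the height of the climb. With the saddle point and the minima on both sides kept as optimised at B3LYP-D3(BJ)/def2-SVP, the barrier in electronic energy above the reactant at its lowest located minimum in the gas phase comes to 12.2 kcal/mol at B3LYP-D3(BJ)/def2-SVP, 20.8 kcal/mol at M06-2X/def2-TZVP, 19.3 kcal/mol at ωB97X-D/6-311+G(d,p), 18.5 kcal/mol at ωB97X-D/def2-SVP and 22.2 kcal/mol at ωB97M-V/def2-TZVP. The blind forecast of 17.0 kcal/mol for the barrier in electronic energy above the reactant at its lowest located minimum at ωB97M-V/def2-TZVP//B3LYP-D3(BJ)/def2-SVP in the gas phase was 5.2 kcal/mol too low.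

Now the bond to sulfur, the one that has to let go. The reactant has C7-S4 at 1.90 Å at the reactant end of the path. The saddle point then has C7-S4 at 2.51 Å at the transition state. The forecast of 2.35 Å for C7-S4 was 0.16 Å too short.

On the other side of the chain stands the new bond to nitrogen. The product has C9-N2 at 1.46 Å at the product end of the path. The saddle point has C9-N2 at 2.29 Å at the transition state. The forecast of 2.25 Å for C9-N2 was 0.04 Å too short, which counts as a hit.

Distances are one way of reading the saddle point, and electrons are another. The bond orders are of Wiberg's kind, in the IAO basis and the charges are IAO charges, at B3LYP-D3(BJ)/def2-SVP. On sulfur the reactant has S4 with a charge of 0.85 e at the reactant end of the path, and the saddle point has S4 with a charge of 0.56 e at the transition state. On nitrogen the reactant has N2 with a charge of -0.68 e at the reactant end of the path, and the saddle point has N2 with a charge of -0.56 e at the transition state.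

How far have the bonds come at that point? The two drawn changes stand at C9-N2 with a bond order of 0.30 and C7-S4 with a bond order of 0.31. The chain between them has C8-C7 with a bond order of 1.49 and C9-C8 with a bond order of 1.48. As progress, C9-N2 has made 30% of its change in bond order, and C7-S4 has made 62% of its change in bond order. The two forming and breaking bonds have made 46% of their change in bond order on average. At the transition state, C9-N2 is less advanced than C7-S4. Along the path C7-S4 changes before C9-N2, and the path has a single stage. As for the look of the saddle point, the blind forecast that the transition state would be early does not hold: the saddle point is central.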